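The forecaster saw the allyl vinyl ether `Fc1cc(F)cc([C:8]([O:7][CH2:4][CH:3]=[CH2:5])=[CH2:6])c1`, the ketone `Fc1cc(F)cc([C:8](=[O:7])[CH2:6][CH2:5][CH:3]=[CH2:4])c1`, the bonds that change and the request for the boat path. It saw no energy, no length and no bond order.

What do the drawings alone say? C8 carries the difluorophenyl ring, the methylene end C6 and the ether oxygen O7. O7 is tied to C4, and C4 leads over C3 to the terminal carbon C5. On the way to the ketone O7-C4 breaks and C6-C5 forms. C8-O7 rises to a double bond and C4-C3 rises to a double bond. C6-C8 drops to a single bond and C3-C5 drops to a single bond. The reacting atoms form a ring of six atoms at the saddle point, in the boat shape.

How high did the forecaster put the climb? The forecaster reasoned that all shifts would pass through one cyclic arrangement with no intermediate. It thought that the aryl group on C8 would steady the fragment made of O7, C8 and C6 and so ease the barrier. The two fluorines were thought to act only weakly from their meta positions. The forecaster argued that the boat would cost extra against a chair, so the barrier should come out above what a chair would ask.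

What geometry did it picture? The forecaster expected a stretched O7-C4 and a still long C6-C5. It judged that both changes would stand near the middle of their course, so the saddle point should be central.

Now the optimised saddle point, beginning with the new carbon-carbon contact. The structure has C6-C5 at 2.39 Å at the transition state, against C6-C5 at 1.54 Å at the product end of the path. The blind forecast of 2.30 Å for C6-C5 at the transition state is 0.09 Å shorter than the calculated value and counts as a hit.

Next comes the carbon-oxygen bond. The path starts with O7-C4 at 1.42 Å at the reactant end of the path and reaches O7-C4 at 1.94 Å at the transition state. On this distance, the forecast of 1.98 Å for O7-C4 is 0.04 Å longer than the calculated value and counts as a hit.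

Is this a true saddle point of the rearrangement? The frequency analysis yields a single imaginary frequency of 429i cm-1. Within that mode, C6-C5 makes up 49% of the stretching of the two forming and breaking bonds in the imaginary mode, and O7-C4 makes up 51% of the stretching of the two forming and breaking bonds in the imaginary mode.

How high is the climb? A word on convention: barriers are counted from the minimum at the reactant end of the path; unless something else is named they are given in free energy (low modes after Grimme, 1 M), in the gas phase, at ωB97M-V/def2-TZVP//B3LYP-D3(BJ)/def2-SVP. The calculation finds a 32.3 kcal/mol barrier in free energy (low modes after Grimme, 1 M) above the minimum at the reactant end of the path at ωB97M-V/def2-TZVP//B3LYP-D3(BJ)/def2-SVP in the gas phase. As for that height, the blind forecast of 32.0 kcal/mol for the barrier in free energy (low modes after Grimme, 1 M) above the minimum at the reactant end of the path at ωB97M-V/def2-TZVP//B3LYP-D3(BJ)/def2-SVP in the gas phase lies 0.3 kcal/mol under the calculated value and counts as a hit. Beyond the saddle point the ketone lies at a -18.9 kcal/mol reaction energy in free energy (low modes after Grimme, 1 M) between the minima at the two ends of the path at ωB97M-V/def2-TZVP//B3LYP-D3(BJ)/def2-SVP in the gas phase.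

How far have the bonds come at the top? For what follows, charges are IAO charges and bond orders are Wiberg bond orders in the IAO basis, at B3LYP-D3(BJ)/def2-SVP. The analysis assigns a bond order of 0.30 for C6-C5 at the transition state and a bond order of 0.42 for O7-C4. In terms of progress, C6-C5 has made 30% of its change in bond order, and O7-C4 has made 55% of its change in bond order. On average the two forming and breaking bonds stand at 43% of their change in bond order. Regarding the place of the saddle point on the path, the blind forecast that the transition state would be central holds: this is a central transition state.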